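Read off the drawing, a carbonyl group sits next to one reacting nitrogen and a trimethylsilyl group sits on one alkyne carbon: `O=C1CC[N+:3](=[CH2:2])[N-:1]1.C[Si](C)(C)[C:4]#[CH:5]>>C[Si](C)(C)[C:4]1=[CH:5][N:1]2C(=O)CC[N:3]2[CH2:2]1`. The step drawn here, read from left to right, is a 1,3-dipolar cycloaddition of an azomethine imine to an alkyne.

The azomethine imine `[CH2:2]=[N+:3]1CCC(=O)[N-:1]1` is a five-membered ring made of N1, the carbonyl carbon, two methylene carbons and N3. N1 carries the formal negative charge. N3 carries the formal positive charge and a double bond to C2, a methylene end outside the ring. The alkyne `[CH:5]#[C:4][Si](C)(C)C` is terminal: C4 bears the trimethylsilyl group and C5 bears one hydrogen. Two bonds form: C2-C4 and N1-C5. C2-N3 drops to a single bond, and C4-C5 drops to a double bond. The product `C[Si](C)(C)[C:4]1=[CH:5][N:1]2C(=O)CC[N:3]2[CH2:2]1` has a new five-membered ring of N1, C5, C4, C2 and N3, fused to the original ring through the two nitrogens, and both formal charges are gone.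

Every structure stays as optimised in the gas phase; a solvent model changes the energy alone; all barriers rest on electronic energies from B3LYP-D3(BJ)/def2-SVP; as its zero a barrier has the separated molecules. This step's barrier is 9.1 kcal/mol in a conductor-like polarizable continuum model of acetonitrile and 7.8 kcal/mol in the SMD (solvation model based on density) continuum model of acetonitrile, a shift of -1.3 kcal/mol with the change of model. In the class as counted, 207 steps, the shifts centre on a median of -0.7 kcal/mol, with eight of ten inside -1.3 kcal/mol to -0.3 kcal/mol; this step is one of the counted; it lies at the lower edge of that span. For a further step that belongs to this class, the estimate of the barrier in the SMD model of acetonitrile is the value in the conductor-like model of acetonitrile less 0.7 kcal/mol, in most cases within 0.6 kcal/mol, the span's greatest distance from the median; no error of a continuum model is in that margin, only the spread of the shift; with 0.6 kcal/mol of margin on 0.7 kcal/mol, eight cases of ten share the sign of the shift, while its size runs from -1.3 kcal/mol to -0.3 kcal/mol. Taking this step as the case, 9.1 kcal/mol less 0.7 kcal/mol is 8.4 kcal/mol, beside 7.8 kcal/mol computed in the SMD model of acetonitrile, and that leaves 0.6 kcal/mol, inside the margin; with nothing taken off the gap would be 1.3 kcal/mol.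

How often such an estimate holds was counted on some computed cases of the class; for further cases it may hold less often.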